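`[H]/N=[C:8](/C)[CH2:5][CH:2](N)[C:7](C)=O`

C2 carries an amino group and is bonded to C5, a methylene carbon. C7 is a ketone carbon bearing a methyl group and sits on C2. C8 is an imine carbon bearing a methyl group and sits on C5. The reaction as drawn is `[H]/N=[C:8](/C)[CH2:5][CH:2](N)[C:7](C)=O>>[H]/N=[C:8](/C)[CH:2](N)[CH2:5][C:7](C)=O`. The ketone carbon moves from C2 to C5, and the imine carbon moves from C5 to C2. C2-C7 and C5-C8 break, C2-C8 and C5-C7 form, and C2 and C5 stay bonded to each other. At the transition state, the reacting atoms make up a ring of four atoms.

The forecaster reasoned that a synchronous shift of two bonds would be formally forbidden. The barrier should owe its height to that forbidden character and to the four-membered array. The amino and carbonyl groups were thought to lower it slightly. The forecaster expected C5-C7 to form first, with C5 as the nucleophile and the carbonyl carbon C7 as the electrophile. C5-C8 should then break and C2-C8 should close in a second phase on the far side of the single saddle. The path would run in two stages through one transition state. The transition state should be central because two bonds would be partly made and two partly broken there.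

Barriers are counted from the minimum at the reactant end of the path; unless something else is named they are given in electronic energy, in the gas phase, at B3LYP-D3(BJ)/def2-SVP. By bond order is meant the Wiberg bond order in the IAO basis. The atoms to look at on the climb are C5 and C7: 26% into the stretch of the path in which the bonds change, the electronic energy at B3LYP-D3(BJ)/def2-SVP in the gas phase stands at 71.5 kcal/mol above the minimum at the reactant end of the path; C2-C8 is 2.07 Å long (bond order 0.14), C5-C7 is 1.73 Å long (0.54), C2-C7 is 1.52 Å long (0.90), C5-C8 is 1.61 Å long (0.89).

Do the bonds change together or one after the other? The blind forecast that C5-C7 would change before C5-C8 along the path holds: along the path C5-C8 lags behind C5-C7. Along the path C5-C7 changes before C2-C8, and along the path C2-C7 lags behind C5-C7. Bond by bond, C5-C7 reaches half of its change at 23% of the stretch of the path in which the bonds change. For the new bond at C2, C2-C8 reaches half of its change at 55% of that stretch. As to the shape of the path, the blind forecast that the path would run in two stages does not hold: the path runs in one stage.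

How high is the barrier? The calculation gives a barrier of 99.0 kcal/mol in electronic energy above the minimum at the reactant end of the path at ωB97M-V/def2-TZVP//B3LYP-D3(BJ)/def2-SVP in the gas phase. The path itself carries a barrier of 96.6 kcal/mol in electronic energy above the minimum at the reactant end of the path at B3LYP-D3(BJ)/def2-SVP in the gas phase. The blind forecast of 72.0 kcal/mol for the barrier in electronic energy above the minimum at the reactant end of the path at B3LYP-D3(BJ)/def2-SVP in the gas phase was 24.6 kcal/mol too low.

Where does the transition state lie? The transition state lies at 55% of the stretch of the path in which the bonds change. The blind forecast that the transition state would be central holds: judged by how far the bond changes have come at the transition state, 53% on average (under 40% early, over 60% late), the transition state is central; the per cent of the stretch says where it lies on the way, which is another measure. The atoms to look at now are C2 and C8: 55% into the stretch of the path in which the bonds change, the electronic energy at B3LYP-D3(BJ)/def2-SVP in the gas phase stands at 96.6 kcal/mol above the minimum at the reactant end of the path; C2-C8 is 1.83 Å long (bond order 0.48), C5-C7 is 1.56 Å long (0.82), C2-C7 is 1.70 Å long (0.61), C5-C8 is 1.80 Å long (0.55).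

At 55% of that stretch the path is not yet at its end: the energy there lies 99.0 kcal/mol above the minimum at the product end of the path. The step has a -2.4 kcal/mol reaction energy in electronic energy between the minima at the two ends of the path at B3LYP-D3(BJ)/def2-SVP in the gas phase.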